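`[Pd:1](<-[C:4]1N(C)C(=C(N1C)C)C)([Br:6])[C@H:5](C(OC)=O)[CH2:3]c1c2c(sc(NC3N[C@@]4(C5CCN(CC5)C4)CN=3)n2)ccc1`

The organic partner is an alkyl group held on Pd1 through C5, with a methyl ester on C5 and a benzothiazole ring system on the neighbouring C3. C3 sits on the benzene ring of that system, next to the fusion carbon that bears the thiazole nitrogen, and the carbon between sulfur and nitrogen of the thiazole ring carries an amino link to a cyclic guanidine, spiro-joined to a bridged bicyclic amine. The step reads: `[Pd:1](<-[C:4]1N(C)C(=C(N1C)C)C)([Br:6])[C@H:5](C(OC)=O)[CH2:3]c1c2c(sc(NC3N[C@@]4(C5CCN(CC5)C4)CN=3)n2)ccc1>>[PdH:1]<-1(<-[CH:3](c2cccc3c2nc(NC2N[C@@]4(C5CCN(C4)CC5)CN=2)s3)=[CH:5]1C(OC)=O)([Br:6])<-[C:4]1N(C)C(=C(N1C)C)C` An arrow shows a ligand atom that lends electrons to the metal, and neighbouring carbons with arrows are held side-on as one unit. What happens here is a beta-hydride elimination at palladium. The ligands of Pd1 at the start include a tetramethyl imidazolylidene carbene and bromide. Both geometries and energies were produced by OrbMol v2, a neural network potential. At the start H3 and C3 are held by Pd1 in an agostic contact that is not drawn. As drawn, Pd1-H3 forms, and C3-H3 breaks; C3 joins Pd1 as part of the bound alkene. At the start C5 stands across Pd1 from C4, at the end the former H3 from Br6, and no rearranged form was calculated.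

A blind forecast was made beforehand from the drawing, the kind of step and a note on the starting form, with no number in view. The forecaster took the start for an already held agostic complex, with the C3-H3 bond stretched and no site needing to open, and reasoned that H3 had only a short slide onto the metal, which pointed to a small barrier. The carbene at C4 was judged a strong donor that kept the metal electron-rich, helping it push into the breaking bond, and bromide, lying roughly opposite the agostic contact, seemed too weak a partner to stop H3 from bonding firmly. With C5 opposite C4, two strong donors were thought to compete across the metal, weakening Pd1-C5 and easing its change into a side-on hold, while the ester and the aryl group made the forming alkene a good acceptor of back-donation. The ring nitrogen and the distant bicyclic group were set aside as bystanders. Still, the loss of the metal-alkyl bond and of the agostic contact led the forecaster to place the product somewhat uphill of the start. The saddle was pictured as late, with H3 almost fully on the metal and C3-H3 well broken.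

The calculation then took up the same step. OrbMol v2 imitates ωB97M-V/def2-TZVPD, and a small network trained at this level on like steps corrected the electronic energies. The electronic energies include no zero-point energy, while a hydrogen moves in this step. Gas-phase electronic energy is meant, measured from the starting minimum. The start passes to the saddle point over a 1.9 kcal/mol barrier. The barrier rests on a single initial conformer. The guess for the barrier, 6.5 kcal/mol, lay 4.6 kcal/mol too high. The second minimum sits 1.5 kcal/mol below the first. The guess for the end minus the start, 3.0 kcal/mol, ended up 4.5 kcal/mol too high. In one direction, forward or back, the barrier is near the error of the method.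

Along the path of H3, C3-H3 is 1.22 Å at the outset and 1.67 Å at the top; for C3-H3 in the transition structure the guess stood at 1.50 Å, 0.17 Å too short. Pd1-H3 moves from 1.55 Å at the top to 1.53 Å at the finish; for Pd1-H3 in the transition state the guess stood at 1.60 Å, 0.05 Å too long. Among the bonds to the metal, Pd1-C3 is 2.29 Å at the outset and 2.23 Å at the top, and Pd1-C5 is 2.04 Å at the outset, 2.13 Å at the top and 2.23 Å at the finish. Pd1-C4 passes from 2.08 Å through 2.04 Å at the top to 2.00 Å, and at the top Pd1-Br6 stands at 2.53 Å; it is 2.47 Å at the outset and 2.57 Å at the finish. Within the chain, C5-C3 passes from 1.49 Å at the outset to 1.41 Å at the top and to 1.37 Å at the finish. The angle C5-Pd1-Br6 passes from 95° at the outset to 93° at the top and to 85° at the finish. The bound alkene ends with its two groups on opposite sides of the double bond. Only this one step of the cycle was computed.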